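The starting molecule is `COC1CN(C)C1`, a four-membered ring that holds one nitrogen. The nitrogen carries a methyl group, and the ring carbon opposite to it carries a methoxy group. With labels on the reacting atoms it reads `COC1C[N:3](C)[CH2:8]1`: N3 is the ring nitrogen, C8 a ring carbon bonded directly to it, and H8 a hydrogen on C8.

What does the product look like? It is `CO[C@@H]1C[NH+:3](C)[CH-:8]1`. The ring is still there and so are both substituents. The former H8 now sits on N3, which is drawn with a positive formal charge, and C8 is drawn with a negative one.

Which bonds must change to get from one drawing to the other? There are two. N3-H8 forms. C8-H8 breaks. N3 and C8 are neighbours, so the reacting atoms N3, C8 and H8 close a ring of three atoms at the transition state.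

How high is the barrier of such a hydrogen shift, and what can be said before this molecule itself is treated? A collection of related reactions is the place to look.

The class is defined by the bonds that form and break (N3-H8 forms, and C8-H8 breaks), by one reactant molecule and by the data set of Grambow, Pattanaik and Green, computed anew at B3LYP-D3(BJ)/def2-SVP; nothing else is shared by rule. The numbers of the class are counted over 52 of the reactions of this class from the data set of Grambow, Pattanaik and Green that we have computed anew, drawn by lot, each with a path of our own that joins its two ends.

An energy needs its convention, and it is this: unless something else is named, an energy here is an electronic energy at ωB97M-V/def2-TZVP on geometries from B3LYP-D3(BJ)/def2-SVP in the gas phase, and a barrier is counted from the minimum at the reactant end of the path.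

How close does such a card come when it is tried on its own members? The test yields a mean absolute error of 6.9 kcal/mol for the card's own estimate of the barrier in electronic energy (the median of the other members), each member left out in turn.

Where does the class lie? The anchor is a median barrier of the class of 69.9 kcal/mol in electronic energy above the minimum at the reactant end of the path. The spread around it runs from a 10th-percentile barrier of the class of 63.2 kcal/mol to a 90th-percentile barrier of the class of 83.9 kcal/mol. As for the two ends of the path, the card has a median reaction energy of the class of 50.1 kcal/mol in electronic energy.

What does the card say for this reaction, and how does that compare with its own calculation? Here the class card's estimate of 69.8 kcal/mol for the barrier in electronic energy above the minimum at the reactant end of the path at ωB97M-V/def2-TZVP//B3LYP-D3(BJ)/def2-SVP in the gas phase, made without this reaction, came out 5.3 kcal/mol too low.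

What are this reaction's own energies? The calculation finds a 75.1 kcal/mol barrier in electronic energy above the minimum at the reactant end of the path at ωB97M-V/def2-TZVP//B3LYP-D3(BJ)/def2-SVP in the gas phase. The charge-separated product comes with a reaction energy of 51.4 kcal/mol in electronic energy between the minima at the two ends of the path at ωB97M-V/def2-TZVP//B3LYP-D3(BJ)/def2-SVP in the gas phase. On the position of the saddle point along the path, the transition state is late.

Where does H8 stand between its two partners at the saddle point? For the forming bond the card spans a 10th-percentile N3-H8 length of 1.15 Å at the transition states of the class to a 90th-percentile N3-H8 length of 1.27 Å. For that bond, the class card's estimate of 1.18 Å for N3-H8 at the transition state, made without this reaction, came out 0.04 Å too long. For the breaking bond, the class card's estimate of 1.39 Å for C8-H8 at the transition state, made without this reaction, came out 0.03 Å too short. The optimised saddle point of this reaction has 1.14 Å for N3-H8 and 1.42 Å for C8-H8 at the transition state.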